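`COC(=O)[C:5]1=[CH:8]CC[CH:9]=[CH:1]1.[CH2:7]=[O:2]>>COC(=O)[C:5]1=[CH:1][C@H:9]2CC[C@@H:8]1[CH2:7][O:2]2`

`C[C:5]1=[CH:8]CC[CH:9]=[CH:1]1.[CH2:7]=[O:2]>>C[C:5]1=[CH:1][C@@H:9]2CC[C@H:8]1[CH2:7][O:2]2`

As drawn, from left to right, either reaction is a hetero-Diels-Alder reaction of a diene with a heterodienophile.

What stays put in both reactions is the partner and the ring it meets. The partner is formaldehyde, with its double bond between C7 and O2. The ring is a cyclohexadiene: six carbons, two neighbouring double bonds, and two methylene groups in a row closing the loop. Its double bonds are C8-C5 and C1-C9, joined through the single bond C5-C1, and the diene ends are C8 and C9. Two bonds form: C8-C7 and C9-O2. Carbon joins carbon at one end of the diene, and oxygen joins carbon at the other. C8-C5 drops to a single bond, C1-C9 drops to a single bond and C7-O2 drops to a single bond, while C5-C1 rises to a double bond.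

The one change is the group on C5: the methoxycarbonyl member carries a methyl ester there, the methyl member a plain methyl group. C5 takes on no new bond itself, but it stands directly next to C8, which takes on the new bond to C7.

The products are bridged cyclic ethers with C8 and C9 as the bridgeheads. The two methylene groups make one bridge, C7 and O2 a second, and the new double bond C5-C1 the third, with the varied group still on C5.

No structure is optimised anew for either level: the geometries are those of B3LYP-D3(BJ)/def2-SVP; every barrier below is an electronic energy in the gas phase; at 1.0 kcal/mol or less a gap counts as too close to call; either member's barrier starts from the separated molecules.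

The barriers at B3LYP-D3(BJ)/def2-SVP are 15.3 kcal/mol for the methoxycarbonyl member and 14.1 kcal/mol for the methyl member: the two lie 1.2 kcal/mol apart, and the methyl member has the lower barrier.

For the methoxycarbonyl member the barrier at ωB97M-V/def2-TZVP is 21.0 kcal/mol, for the methyl member it is 19.4 kcal/mol, a gap of 1.6 kcal/mol with the methyl member as the lower.

The methoxycarbonyl member's barrier moves by +5.7 kcal/mol from B3LYP-D3(BJ)/def2-SVP to ωB97M-V/def2-TZVP, the methyl member's by +5.3 kcal/mol; the gap, the methyl member's barrier less the methoxycarbonyl member's, goes from -1.2 kcal/mol to -1.6 kcal/mol: a move of 0.4 kcal/mol.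

With 509 pairs of 516 reactions of this class counted, barriers move by 5.1 kcal/mol in the median, gaps by 0.5 kcal/mol, each taken without its sign; in eight of ten pairs the gap moves by 0.9 kcal/mol at most; among the 357 pairs with a called gap at B3LYP-D3(BJ)/def2-SVP the order is the same at ωB97M-V/def2-TZVP for 331, the other way round for 1 and too close to call for 25; this pair is one of those counted.

Should a further pair of this class come up, the gap at ωB97M-V/def2-TZVP is estimated as the gap at B3LYP-D3(BJ)/def2-SVP, plus or minus 0.9 kcal/mol in eight cases of ten; the barriers themselves move at least twice as far: 5.1 kcal/mol in the median against 0.5 kcal/mol; none of these numbers says how accurate either level is.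

With 0.4 kcal/mol, the move of this pair's gap lies within the 0.9 kcal/mol that eight of ten keep; the pair's order holds: the methyl member has the lower barrier at B3LYP-D3(BJ)/def2-SVP and at ωB97M-V/def2-TZVP.

How often such an estimate holds was counted on some computed cases of the class; for further cases it may hold less often.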